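You asked which bonds change in this step, and here it is: `[Au+:5]<-1(<-[C:4]2N(C(C)=C(N2C)C)C)<-[C:3](#[C:1]1C)c1c(c(ccc1C)[C@H](CC[C@H]1[O:2]C1)C)[OH:7]>>[Au:5](<-[C:4]1N(C(=C(N1C)C)C)C)[c:3]1[c:1]([oH+:7]c2c([C@H](CC[C@H]3[O:2]C3)C)ccc(c21)C)C`. As the drawing has it, C1-O7 forms while Au5-C1 breaks. Behind the structures and energies stands a neural network potential, OrbMol v2. Now let us read the left side of the drawing, atom by atom. An arrow in the drawing marks a ligand atom that lends electrons to the metal, and neighbouring carbons with arrows are held side-on as one unit. In the starting complex Au5 holds a tetramethyl imidazolylidene carbene. The other partner of Au5 is the triple bond C3-C1, with a methyl group on C1 and a benzene ring on C3. The complex is a singly charged cation, taken without a counterion. On that benzene ring, one neighbour of the carbon bearing C3 carries a methyl group, and the other carries the hydroxyl group O7-H7. The next ring carbon along holds a side chain with a methyl branch, and this chain ends in an epoxide containing O2.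

Now look at the right side. Au5 sits on C3 and keeps the carbene. C1, C3 and O7 belong to a new furan ring fused to the benzene ring, and H7 remains on O7, which bears a formal plus charge. The step is the closure of a five-membered ring by a neighbouring heteroatom on a gold-bound alkyne.

The drawing leaves the shape along the way open, so take it one question at a time. How far has O7 reached towards C1 at the top? At the top C1-O7 is 1.90 Å, at the finish 1.46 Å. Has gold already let go of C1 by then, and what happens on the C3 side? Au5-C1 measures 2.84 Å at the top, against 2.23 Å at the outset and 3.02 Å at the finish. Au5-C3 is 2.26 Å at the outset, 2.08 Å at the top and 2.05 Å at the finish. What becomes of the triple bond? C3-C1 comes to 1.28 Å at the top, against 1.23 Å at the outset and 1.33 Å at the finish. At the top the angle Au5-C3-C1 comes to 113°; it is 73° at the outset and 125° at the finish. What does the angle at gold do? The angle C4-Au5-C3 passes from 179° at the top to 180° at the finish. OrbMol v2 aims to copy ωB97M-V/def2-TZVPD, and a small network trained at that level on similar steps corrected its electronic energies. One question on the shape remains: how does H7 stand towards the epoxide oxygen O2? The distance H7···O2 moves from 1.9 Å through 1.6 Å at the top to 1.3 Å. Values are gas-phase electronic energy, measured from the starting minimum. The step takes a climb of 14.3 kcal/mol to the saddle point. One starting conformer lies behind the barrier. The second minimum sits 6.9 kcal/mol above the first. The other steps of the cycle were not calculated.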